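`[CH2:1]=[CH2:9].[H]/N=C/[C:8](=O)[CH2:6]C`

Notes to self on a pair that differs in one group. Both reactions take ethene, `C=C`, and a carbonyl compound with an ethyl group on one side of the carbonyl carbon C8. In the first member, iminomethyl (trans), the carbonyl compound is `[H]/N=C/C(=O)CC`; in the second, diazenyl (cis), it is `[H]/N=N\C(=O)CC`. The labelled reaction of the first member is `[CH2:1]=[CH2:9].[H]/N=C/[C:8](=O)[CH2:6]C>>[H]/N=C/[C:8](=O)[CH2:9][CH2:1][CH2:6]C`. The group that varies sits directly on C8, an atom that gains one bond and gives up another. C6 is the methylene carbon of the ethyl group, and C1 and C9 are the two ethene carbons. Read off the drawings: C9-C8 forms, C1-C6 forms, C6-C8 breaks, and C9-C1 drops to a single bond. The four reacting atoms make a ring of four atoms at the transition state. The swap itself replaces the carbon next to C8 by a nitrogen, and the geometry about the double bond goes from trans to cis.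

What would one expect from the structures alone? The forecaster reasoned that ethene attacks C8 as the nucleophilic partner, so a group that pulls electron density off C8 should help. The forecaster judged the diazenyl group to be the stronger acceptor and thought that it could take up charge at the saddle point. The iminomethyl group was thought to be the milder acceptor. The forecaster assumed that what each member gives up in conjugation would be alike. It therefore expected the diazenyl (cis) member to have the lower barrier.

Convention before any energy: energies are given in electronic energy at B3LYP-D3/TZVP in the gas phase, unless something else is named, and a barrier is counted from the separate reactants, each as the data set optimised it on its own. The energies are the RGD1 data set's own, at B3LYP-D3/TZVP; the set assigned each saddle point to its reaction with a trained classifier and reports no path followed from any of them at a DFT level; bond orders and charges are ours, at B3LYP-D3(BJ)/def2-SVP on the data set's geometries. On which member: the blind forecast that the diazenyl (cis) member would have the lower barrier holds: the barrier in electronic energy at B3LYP-D3/TZVP in the gas phase (above the separate reactants, each as the data set optimised it on its own) for the diazenyl (cis) member, 66.1 kcal/mol, is lower than that for the iminomethyl (trans) member, 67.7 kcal/mol. From one member to the other, the barrier in electronic energy at B3LYP-D3/TZVP in the gas phase (above the separate reactants, each as the data set optimised it on its own) of the iminomethyl (trans) member lies 1.6 kcal/mol above that of the diazenyl (cis) member. As for the size of that gap, the blind forecast of 2.5 kcal/mol for the gap by which the diazenyl (cis) member would lie below the other, both barriers taken in electronic energy at B3LYP-D3/TZVP in the gas phase (above the separate reactants, each as the data set optimised it on its own), came out 0.9 kcal/mol too large, which counts as a hit.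

Now the two saddle points, bond by bond. For the wording: by bond order is meant the Wiberg bond order in the IAO basis, by charge the IAO charge, at B3LYP-D3(BJ)/def2-SVP on the data set's geometries. The changed group stands on C8. The bond to ask about at once is C9-C8, the new bond to that carbon: the share of its change in bond order that C9-C8 has made at the transition state of the iminomethyl (trans) member, 65%, is smaller than that at the transition state of the diazenyl (cis) member, 73%. Then the bond that C8 gives up, C6-C8: the share of its change in bond order that C6-C8 has made at the transition state of the diazenyl (cis) member, 42%, is smaller than that at the transition state of the iminomethyl (trans) member, 49%. Within the iminomethyl (trans) member, at the transition state of the iminomethyl (trans) member, C9-C8 is further along than C6-C8, and at the transition state of the iminomethyl (trans) member, C1-C6 is less advanced than C6-C8. Within the diazenyl (cis) member, C9-C8 is further along than C6-C8 at the transition state of the diazenyl (cis) member, and at the transition state of the diazenyl (cis) member, C9-C8 is further along than C1-C6. For the charge on the carbon that bears the group, the charge on C8 at the transition state of the diazenyl (cis) member, 0.36 e, is more positive than that at the transition state of the iminomethyl (trans) member, 0.31 e. On the ethene carbon C1 the computed charges are -0.12 e on C1 at the transition state of the iminomethyl (trans) member and -0.10 e on C1 at the transition state of the diazenyl (cis) member. For the rest of the ring, the two members are about the same in the share of its change in bond order that C1-C6 has made, the charge on C6 and the charge on C9, all at the transition state. On position, the transition state is central in both members. Product side: the reaction energy in electronic energy at B3LYP-D3/TZVP in the gas phase (between the molecules of the two sides, each as the data set optimised it on its own) for the diazenyl (cis) member, -23.3 kcal/mol, and that for the iminomethyl (trans) member, -23.3 kcal/mol, are about the same.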